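What sits on the reacting atoms in `O=[C:6]1[O:3][C@H:4]2C[C@@H:8]12>>O=[C:6]=[CH:8]C[CH:4]=[O:3]`? C6 is a carbonyl carbon, bonded to its carbonyl oxygen, to the ring oxygen O3 and to C8. O3 is the ester oxygen, and its other neighbour is C4. C4 and C8 are bonded to each other, each carries one hydrogen, each is a stereocentre, and both are bonded to the same methylene group, which is the one ring carbon outside the reacting atoms. The bonds that change in this step: a carbon-carbon bond breaks, a carbon-oxygen bond breaks, a carbon-carbon single bond becomes a double bond and a carbon-oxygen single bond becomes a double bond; the members of its class, steps that start from one molecule, drawn from two public data sets and recomputed here, share this pattern. For the class it counts which bonds change and which of them share an atom, nothing else in the molecule; no member has more than 9 non-hydrogen atoms. What is the reactant, then? It is a bicyclic lactone: two rings share the C4-C8 bond, a four-membered ring of C6, O3, C4 and C8, and a three-membered ring of C4, C8 and the methylene carbon. Which bonds break? C4-C8 breaks, the bond shared by both rings, and C6-O3 breaks, the acyl bond of the ester. Which bonds gain order? C6-C8 rises to a double bond and O3-C4 rises to a double bond. What you get is an open chain, with a ketene unit at one end, where C6 bears two double bonds, and an aldehyde at the other, where C4 bears one hydrogen and the double bond to O3. On geometries from B3LYP-D3(BJ)/def2-SVP throughout: electronic energies in the gas phase, with barriers from the minimum at the reactant end of the path. Between M06-2X/def2-TZVP and ωB97M-V/def2-TZVP this step's barrier moves by -1.4 kcal/mol: from 27.4 kcal/mol to 26.0 kcal/mol. Its class, 99 steps computed alike, has a median of -0.9 kcal/mol for that change, with eight of ten from -1.5 kcal/mol to +0.7 kcal/mol: this step lies inside that span. The allowance, 1.6 kcal/mol, is larger than the class's median move, -0.9 kcal/mol: on a next step of this class computed alike expect the barrier at ωB97M-V/def2-TZVP within 1.6 kcal/mol of the barrier at M06-2X/def2-TZVP with the median added, as in eight of ten or more of these steps; on a single step the median may bring the sum nearer or take it further off. Taken as it is, this step's barrier at M06-2X/def2-TZVP misses the one at ωB97M-V/def2-TZVP by 1.4 kcal/mol; with the median added the sum reads 26.5 kcal/mol and misses by 0.5 kcal/mol: within the allowance. The 99 steps counted include this step.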